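`[CH2:1]=[N+:4]=[N-:2].FC(F)(F)c1ccc(C[C:8]#[CH:3])cc1`

Notes to self on one saddle point. The ring to watch has five atoms, C1, N4, N2, C3 and C8, and the step is drawn here: `[CH2:1]=[N+:4]=[N-:2].FC(F)(F)c1ccc(C[C:8]#[CH:3])cc1>>FC(F)(F)c1ccc(C[C:8]2=[CH:3][N:2]=[N:4][CH2:1]2)cc1`. The step drawn here, read from left to right, is a 1,3-dipolar cycloaddition of a diazo compound to an alkyne.

Reading the drawing: C1 is the carbon of the diazo compound, N2 its terminal nitrogen and N4 the nitrogen between them. C3 is the terminal carbon of the alkyne. C8 is the inner alkyne carbon, and it carries a methylene group leading to a benzene ring with a trifluoromethyl group. Two bonds form, C1-C8 and N2-C3. C1-N4 drops to a single bond. C8-C3 is drawn triple on the left and double on the right.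

What I want pinned down is what "the barrier" of this one saddle point actually is. How high is it in bare electronic energy? Where does it stand once zero-point energy, enthalpy and free energy come in? What do the low modes and the standard state do to it? And how far does it move at other levels on the same geometries?

The level is ωB97M-V/def2-TZVP//B3LYP-D3(BJ)/def2-SVP in the gas phase, the energies are given in electronic energy and a barrier is counted from the complex of the two partners, unless something else is named. Start with the bare number: the step has a barrier of 20.9 kcal/mol above the complex of the two partners, in electronic energy at ωB97M-V/def2-TZVP//B3LYP-D3(BJ)/def2-SVP in the gas phase.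

Now up the ladder of energies. The next rung shows a barrier of 21.6 kcal/mol above the complex of the two partners, in electronic energy with zero-point energy at ωB97M-V/def2-TZVP//B3LYP-D3(BJ)/def2-SVP in the gas phase. One rung on, the step has a barrier of 20.3 kcal/mol above the complex of the two partners, in enthalpy at ωB97M-V/def2-TZVP//B3LYP-D3(BJ)/def2-SVP in the gas phase. The calculation then puts the saddle point at a barrier of 25.5 kcal/mol above the complex of the two partners, in free energy (harmonic, 1 atm) at ωB97M-V/def2-TZVP//B3LYP-D3(BJ)/def2-SVP in the gas phase. A second treatment of the low modes brings a barrier of 23.9 kcal/mol above the complex of the two partners, in free energy (low modes after Grimme, 1 atm) at ωB97M-V/def2-TZVP//B3LYP-D3(BJ)/def2-SVP in the gas phase.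

A standard state is the reference concentration, or for a gas the reference pressure, at which each species is counted in a free energy. Changing that reference gives a barrier of 25.5 kcal/mol above the complex of the two partners, in free energy (harmonic, 1 M) at ωB97M-V/def2-TZVP//B3LYP-D3(BJ)/def2-SVP in the gas phase. With the low modes treated the other way, the step has a barrier of 23.9 kcal/mol above the complex of the two partners, in free energy (low modes after Grimme, 1 M) at ωB97M-V/def2-TZVP//B3LYP-D3(BJ)/def2-SVP in the gas phase.

Now the same geometries at other levels, side by side. Keeping the structures of the saddle point and of the minima on both sides as B3LYP-D3(BJ)/def2-SVP gave them, the barrier in electronic energy above the complex of the two partners in the gas phase is 19.2 kcal/mol at B3LYP-D3(BJ)/def2-SVP, 21.5 kcal/mol at M06-2X/6-311+G(d,p), 21.8 kcal/mol at ωB97X-D/6-311+G(d,p), 22.6 kcal/mol at ωB97X-D/def2-TZVP and 20.9 kcal/mol at ωB97M-V/def2-TZVP.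

Next, each against the level of the geometry. To begin, set against B3LYP-D3(BJ)/def2-SVP, M06-2X/6-311+G(d,p)//B3LYP-D3(BJ)/def2-SVP raises the barrier, counted from the complex of the two partners, by 2.3 kcal/mol; both barriers are in electronic energy in the gas phase. Then, set against B3LYP-D3(BJ)/def2-SVP, ωB97X-D/6-311+G(d,p)//B3LYP-D3(BJ)/def2-SVP raises the barrier, counted from the complex of the two partners, by 2.6 kcal/mol; both barriers are in electronic energy in the gas phase. And for the remaining one, set against B3LYP-D3(BJ)/def2-SVP, ωB97X-D/def2-TZVP//B3LYP-D3(BJ)/def2-SVP raises the barrier, counted from the complex of the two partners, by 3.4 kcal/mol; both barriers are in electronic energy in the gas phase.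

Where the step leads is the closed ring of the product. The step shows a reaction energy that comes to -48.7 kcal/mol between the minima at the two ends of the path, in electronic energy at B3LYP-D3(BJ)/def2-SVP in the gas phase. The step has a reaction energy that comes to -52.3 kcal/mol between the minima at the two ends of the path, in electronic energy at ωB97M-V/def2-TZVP//B3LYP-D3(BJ)/def2-SVP in the gas phase.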